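`Cl[C:4]#[N+:2][O-:5].CC(C)(C)C(=O)[CH:8]=[CH2:7]>>CC(C)(C)C(=O)[C@@H:8]1[O:5][N:2]=[C:4](Cl)[CH2:7]1`

`Br[C:4]#[N+:2][O-:5].CC(C)(C)C(=O)[CH:8]=[CH2:7]>>CC(C)(C)C(=O)[C@@H:8]1[O:5][N:2]=[C:4](Br)[CH2:7]1`

The two reactions shown share their class: either one, taken from left to right as drawn, is a 1,3-dipolar cycloaddition of a nitrile oxide to an alkene.

One swap is all that separates these two drawings: the chloro member has chlorine on C4, the bromo member has bromine there. On the left-hand side of each reaction stand two molecules. One is the halogenated nitrile oxide, a short chain of C4, N2 and O5, with C4 triple-bonded to N2, a plus charge on N2 and a minus charge on O5. The other is a vinyl ketone, the same in both members: C7 is the methylene end of a double bond to C8, and C8 carries the carbonyl group with its tert-butyl group. On the right-hand side stands one molecule, a five-membered ring of O5, N2, C4, C7 and C8 with no formal charges. It has two bonds that the left-hand side lacks: C4-C7 forms and O5-C8 forms. C4-N2 drops to a double bond, and C7-C8 drops to a single bond. As drawn, no bond is gone outright. The halogen sits directly on C4, one of the atoms whose bonds change, on both sides of the arrow: on the left at the end of the chain, on the right on the ring carbon joined to N2 and C7.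

The same structures, those optimised in the gas phase, are used in both media; lower means more negative or less positive, and a lower member is named only where the two differ by more than 1.0 kcal/mol; the reaction energies compared are electronic ones, from the single level B3LYP-D3(BJ)/def2-SVP; a reaction energy is, for both members, the difference between the separate, relaxed molecules of the two sides, left-hand side subtracted from right-hand side. Taken in the gas phase, the reaction energy is -53.4 kcal/mol in the chloro member's case and -50.4 kcal/mol in the bromo member's; the chloro member's reaction energy is the lower of the two, by 3.0 kcal/mol. The reaction energies in a conductor-like polarizable continuum model of toluene are -52.9 kcal/mol (the chloro member) and -49.9 kcal/mol (the bromo member): the chloro member is lower in reaction energy by 3.0 kcal/mol. The bromo member's reaction energy less the chloro member's equals the energy of an exchange on paper, in which the bromo member's reaction runs forwards and the chloro member's backwards. As the medium changes, the chloro member's reaction energy shifts by +0.5 kcal/mol, the bromo member's by +0.5 kcal/mol; the difference is +3.0 kcal/mol both times: unchanged to the tenth. In this class, where 865 pairs of 961 reactions are counted, this change of medium shifts a reaction energy by 0.4 kcal/mol and the difference within a pair by 0.3 kcal/mol, median sizes; in eight pairs out of ten the difference changes by at most 0.7 kcal/mol; 624 pairs can be ranked in the gas phase, and in the conductor-like model of toluene the ranking is unchanged in 589, reversed in none and lost, as too close, in 35; this pair was itself counted. In the case of one more pair from this class, the difference in the gas phase is kept as the estimate in the conductor-like model of toluene, with 0.7 kcal/mol either way covering eight cases out of ten; of the 624 ranked pairs the ranking survives in 589; single reaction energies are shifted more, but less than twice as much: 0.4 kcal/mol against 0.3 kcal/mol in the median; whether the continuum model is right in itself, these counts do not say. In this pair the difference is the same to the tenth at both settings, within the rule's 0.7 kcal/mol; and the chloro member keeps the lower reaction energy from the gas phase to the conductor-like model of toluene.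

How often such an estimate holds was counted on some computed cases of the class; for further cases it may hold less often.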